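In `CC[C:6](=[O:5])/[CH:2]=[C:4](/C)[O:1][C:9](=O)c1ccc(F)cc1>>CC/[C:6]([O:5][C:9](=O)c1ccc(F)cc1)=[CH:2]/[C:4](C)=[O:1]`, O5-C9 has to be made and O1-C9 has to be broken: what happens in this step, and how high is its barrier?

As drawn, from left to right, this step is a 1,5-shift of an acyl group between the two oxygens of an enol ester of a 1,3-dicarbonyl compound.

Let us take the reactant atom by atom. It is an enol ester built on a chain of six carbons, with C6, C2 and C4 in a row at its centre. C6 carries an ethyl group and is a ketone carbon, with O5 doubly bonded to it. C2 bears one hydrogen and stands between C6 and C4, joined to C4 by a double bond. C4 carries a methyl group and O1, and O1 is the enol oxygen that holds the acyl group. That acyl group is a para-fluorobenzoyl group: C9 bears its own carbonyl oxygen and the fluorine-substituted benzene ring.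

Now the changes. O5-C9 is the one new bond, and O1-C9 is the one bond that is lost. Four other bonds change their order along the atoms between the two oxygens, all in the same step. C6-C2 rises to a double bond, and C4-O1 rises to a double bond. O5-C6 drops to a single bond, and C2-C4 drops to a single bond.

In the product, O5 is the enol oxygen, bonded to C6 and C9, and the acyl group stands at the ethyl-bearing end of the chain. C4 is now a ketone carbon, bearing its methyl group and a doubly bonded O1.

Electronic energies in the gas phase, barriers from the reactant at its lowest located minimum; both levels on geometries from B3LYP-D3(BJ)/def2-SVP.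

19.0 kcal/mol at M06-2X/def2-TZVP, 16.5 kcal/mol at ωB97M-V/def2-TZVP: this step's barrier moves by -2.5 kcal/mol between the two.

Its class, 160 steps computed alike, has a median of -2.1 kcal/mol for that change, with eight of ten from -2.6 kcal/mol to -1.7 kcal/mol: this step lies inside that span.

Add the class's median to a barrier at M06-2X/def2-TZVP: in eight of ten or more of these steps the sum lay within 0.5 kcal/mol of the barrier at ωB97M-V/def2-TZVP; on a next step of the class allow for as much.

This step's own sum, 16.9 kcal/mol, misses its barrier at ωB97M-V/def2-TZVP by 0.4 kcal/mol: within the allowance.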